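`C[N+:9]([BH-:5](c1ccoc1)c1ccoc1)=[CH2:1]>>C[N:9]([B:5](c1ccoc1)c1ccoc1)[CH3:1]`

`C[N+:9]([BH-:5](c1ccco1)c1ccco1)=[CH2:1]>>C[N:9]([B:5](c1ccco1)c1ccco1)[CH3:1]`

As drawn, from left to right, either reaction is a hydride shift from boron to carbon in the Lewis adduct of a borane and an imine.

The 3-furyl member and the 2-furyl member share the same working part. Nitrogen N9 carries a methyl group, the methylene carbon C1 and the boron B5, and B5 carries the hydrogen H5 and two furan rings. C1 and N9 are drawn with a double bond between them, with the formal plus charge on N9 and the formal minus charge on B5. In both reactions H5 moves from boron to carbon: the H5-C1 bond forms and the B5-H5 bond breaks. C1-N9 drops to a single bond.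

The one change is the way each furan ring is attached. The ring itself has five members, four carbons and one oxygen, and it sits directly on B5, an atom that loses a bond. In the 2-furyl member, the ring carbon on boron is bonded to the ring oxygen. In the 3-furyl member, one ring carbon stands between them. Each product is a neutral molecule: N9 carries two methyl groups, one of them built from C1 and H5, and B5 carries N9 and the two furan rings.

The kind of energy and the level stay the same throughout: electronic energy, at B3LYP-D3(BJ)/def2-SVP; no lower barrier is named where the two lie within 1.0 kcal/mol; either member's barrier starts from the reactant at its lowest located minimum; both media use one set of geometries, optimised in the gas phase.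

In the gas phase the calculation gives 31.5 kcal/mol for the 3-furyl member and 33.0 kcal/mol for the 2-furyl member; between the two lies a gap of 1.5 kcal/mol, the 3-furyl member being the lower.

The 3-furyl member comes to a barrier of 32.7 kcal/mol in a conductor-like polarizable continuum model of toluene, the 2-furyl member to one of 34.1 kcal/mol: the two lie 1.4 kcal/mol apart, and the 3-furyl member has the lower barrier.

With the change of medium the 3-furyl member's barrier moves by +1.2 kcal/mol and the 2-furyl member's by +1.1 kcal/mol; with its sign, as the 2-furyl member's barrier less the 3-furyl member's, the gap reads +1.5 kcal/mol and then +1.4 kcal/mol: a move of 0.1 kcal/mol.

With 115 pairs of 80 reactions of this class counted, a barrier's move has a median size of 1.4 kcal/mol, a gap's move one of 0.3 kcal/mol, and eight of ten gaps move by no more than 0.6 kcal/mol; counted over the 75 pairs whose gap is called in the gas phase: the same order in the conductor-like model of toluene in 71, the other order in none, too close to call in 4; this pair is among those counted.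

When a further pair of the class is taken up, the gap in the gas phase carries over to the conductor-like model of toluene as it is, within 0.6 kcal/mol in eight cases of ten; a single barrier is another matter: its median move, 1.4 kcal/mol, is at least twice the gap's, 0.3 kcal/mol; these numbers are on the change of medium alone, not on how true the continuum model is.

This pair's gap moves by 0.1 kcal/mol, within the allowance of 0.6 kcal/mol; the 3-furyl member has the lower barrier in the gas phase and in the conductor-like model of toluene alike: the order holds.

How often such an estimate holds was counted on some computed cases of the class; for further cases it may hold less often.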